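Here is the molecule you will follow: `CC(C)(C)c1c[c:2]([NH:5][C:4](=[O:1])[c:6]2nnn3c2CO[C@@H](c2ccccc2)C3)n[nH]1`. Begin at the tert-butyl group, which sits on a pyrazole ring. That ring carries a hydrogen on the nitrogen beside the tert-butyl carbon. Walk across the ring, past its lone carbon-hydrogen unit, and you reach C2, the ring carbon that holds N5. N5 bears H5 and is bonded to C4, the carbonyl carbon with O1. Now start again from the far end, at the phenyl group. It hangs on the stereocentre of a fused ring, which runs from that centre through a ring oxygen and a methylene to the triazole on one side, and through a second methylene to a triazole nitrogen on the other. The triazole carbon C6 is bonded to C4, and there the two halves of your walk meet.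

What happens here is a rotation about the bond from carbon to nitrogen in an N-aryl amide. The axis is C4-N5, with C2 and H5 on its nitrogen end and O1 and C6 on its carbon end. The neural network potential OrbMol v2 produced the geometries and energies. Which group on N5 faces O1? In the starting form C2 stands on the side of O1, and in the final form H5 does.

What path does the turn take between those forms? The torsion O1-C4-N5-H5 runs from about 180° in the starting form to 73° at the top of the barrier and to about 10° in the final form. In the starting form the torsion angle O1-C4-N5-C2 is about 0°, at the top of the barrier -56°, in the final form about -160°. At the top of the barrier both groups on N5 lean toward O1, one on each face of the carbonyl plane. Does N5 keep its shape along the way? The angle sum at N5 reads about 340° at the top of the barrier, against 360° in the starting form and 359° in the final form. And what about the bonds around C4? In the starting form C4-N5 is 1.36 Å, at the top of the barrier 1.43 Å, in the final form 1.36 Å. C4-O1 moves from 1.22 Å in the starting form to 1.21 Å at the top of the barrier and to 1.22 Å in the final form. In the starting form C4-C6 is 1.48 Å, at the top of the barrier 1.46 Å, in the final form 1.48 Å. Does the pyrazole ring stay still? A turn about C2-N5 comes with the motion.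

What does all this cost you? Gas-phase electronic energy is meant, counted from the first minimum, if nothing else is said. The climb takes a barrier of 20.9 kcal/mol in electronic energy, and on the free energy side you pay a free energy barrier of 20.6 kcal/mol at 298 K (low modes after Grimme). The path began from one initial conformer. The step ends 7.2 kcal/mol above its start in electronic energy. In free energy at 298 K, end minus start is 7.4 kcal/mol. The potential imitates ωB97M-V/def2-TZVPD. The final form sits behind a return barrier of 13.7 kcal/mol in electronic energy. Only one of the two paths over the top was calculated.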